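Student: How do I work out which of the two new bonds has come further at the saddle point of this insertion, and how high the barrier is?

Here is the problem as it is set. Given the reaction `[H]/[C-:9]=[O+:7]/[H].CC(C[CH2:3]C)NN>>CC(C[CH:3](C)[CH2:9][OH:7])NN`, what is the barrier, and which of the two forming bonds, C9-H3 or C3-C9, is further along at the transition state? For the convention of the answer, the level is B3LYP-D3/TZVP in the gas phase and the energies are given in electronic energy, unless something else is named; a barrier is counted from the separate reactants, each as the data set optimised it on its own. Bond orders and charges are ours, at B3LYP-D3(BJ)/def2-SVP on the geometries of the RGD1 data set; the energies are that set's own, at B3LYP-D3/TZVP; the set assigned the saddle point to this reaction with a trained classifier, and it reports no path followed from it at a DFT level.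

Begin with the structures. The small reactant `[H]/[C-:9]=[O+:7]/[H]` has a carbon, C9, that bears one hydrogen and is bonded to the oxygen O7 of a hydroxyl group; it is drawn with a formal negative charge on C9 and a formal positive charge on O7. The other reactant `C[CH2:3]CC(C)NN` is a five-carbon chain with a hydrazine group. C3 is a methylene carbon of that chain, between a methyl group and another methylene group. In the product `C[CH:3]([CH2:9][OH:7])CC(C)NN`, C9 is bonded to C3 and to the former H3. So C3-H3 breaks, while C9-H3 forms and C3-C9 forms. The three atoms C3, H3 and C9 make up a three-membered ring at the transition state.

What would one expect from the structures alone? The forecaster reasoned that an empty orbital on C9 would take up electron density from the C3-H3 bond. It therefore expected H3 to sit close to C9, and it expected the carbon-carbon contact to be long. On the barrier, the forecaster argued that donation from the oxygen would stabilise the small reactant and blunt its appetite for electrons. It thought that this should cost a genuine activation, and it thought that a weakly bound hydrogen at the insertion site would reduce that cost somewhat.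

Now the geometry. The calculation gives C9-H3 at 1.19 Å and C3-C9 at 2.38 Å and C3-H3 at 1.46 Å at the transition state. On the bond to hydrogen: the forecast of 1.35 Å for C9-H3 is 0.16 Å longer than the calculated value. On the carbon-carbon distance: the forecast of 2.30 Å for C3-C9 is 0.08 Å shorter than the calculated value and counts as a hit.

Distances alone do not say how far a bond has changed, and bond orders serve for that. Here bond orders are Wiberg bond orders in the IAO basis and charges are IAO charges, at B3LYP-D3(BJ)/def2-SVP on the data set's geometries. The calculation gives a C9-H3 bond order of 0.67 at the transition state and a C3-H3 bond order of 0.28. For the two forming bonds, the bond order of C3-C9 at the transition state, 0.52, is smaller than that of C9-H3, 0.67. Expressed as shares of the whole change, C9-H3 stands at 71% of its change in bond order at the transition state, and C3-C9 stands at 53% of its change in bond order. That answers the second question of the problem: at the transition state, C9-H3 is further along than C3-C9. The breaking bond can be set beside the carbon-carbon bond as well: at the transition state, C3-H3 is further along than C3-C9. For the position of the transition state as a whole, on average the three forming and breaking bonds stand at 65% of their change in bond order at the transition state, and the saddle point is late. The bond to oxygen is worth a glance too, and the calculation gives a C9-O7 bond order of 1.25 at the transition state.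

Then the energies. For the height of the climb the calculation gives a barrier in electronic energy at B3LYP-D3/TZVP in the gas phase (above the separate reactants, each as the data set optimised it on its own) that comes to 7.6 kcal/mol. On the barrier: the blind forecast of 15.0 kcal/mol for the barrier in electronic energy at B3LYP-D3/TZVP in the gas phase (above the separate reactants, each as the data set optimised it on its own) lies 7.4 kcal/mol over the calculated value. For the balance of the two sides the calculation gives a -72.3 kcal/mol reaction energy in electronic energy at B3LYP-D3/TZVP in the gas phase (between the molecules of the two sides, each as the data set optimised it on its own). For the way back it gives a reverse barrier of 79.9 kcal/mol in electronic energy at B3LYP-D3/TZVP in the gas phase (above the product as the data set optimised it on its own).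

In short: a barrier of 7.6 kcal/mol in electronic energy at B3LYP-D3/TZVP in the gas phase (above the separate reactants, each as the data set optimised it on its own); C9-H3 further along than C3-C9 at the transition state.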